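Question: in the step `C[C:5](C(=[OH+])/[CH:1]=[CH:6]/F)=[CH2:8]>>C[C+:5]1C(O)=[CH:1][C@H:6](F)[CH2:8]1`, which bonds change between which atoms, and what does its barrier come to in two kinds of calculation on one set of geometries?

Answer: C6 carries a fluorine atom and one hydrogen, and its neighbour C1 carries one hydrogen. C5 carries a methyl group, and its neighbour C8 is a methylene end with two hydrogens. Between C1 and C5 stands one unlabelled central carbon, double-bonded to an oxygen that bears one hydrogen and, as drawn, the positive charge. The reactant is an open-chain cation with two carbon-carbon double bonds, C1-C6 and C8-C5, one on each side of the central carbon. Across C1-C6, the fluorine is drawn trans to the central carbon.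

The step drawn here, read from left to right, is a Nazarov cyclisation.

The two ends of the chain, C8 and C6, are the atoms that meet: C8-C6 forms. In the same step, C8-C5 drops to a single bond and C1-C6 drops to a single bond. No bond breaks as drawn.

New in the product is a five-membered carbon ring made of C5, C8, C6, C1 and the central carbon. C6 is now a ring carbon bearing its fluorine and one hydrogen, and C8 is a ring methylene. C5 bears the methyl group and the positive charge. C1 bears one hydrogen and has a double bond to the central carbon, which now carries a hydroxyl group.

Barriers from the reactant at its lowest located minimum, in electronic energy, in the gas phase, on geometries optimised at B3LYP-D3(BJ)/def2-SVP.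

This step's barrier is 17.7 kcal/mol at B3LYP-D3(BJ)/def2-SVP and 17.1 kcal/mol at B3LYP-D3(BJ)/def2-TZVP: it moves by -0.6 kcal/mol.

The 133 steps of its class computed alike show -0.4 kcal/mol in the median for that change, eight of ten between -1.4 kcal/mol and +0.2 kcal/mol: this step lies inside that span.

The class's median move, -0.4 kcal/mol, is small: what counts on a next step of this class computed alike is the allowance: the barrier at B3LYP-D3(BJ)/def2-SVP with the median added came within 1.0 kcal/mol of the barrier at B3LYP-D3(BJ)/def2-TZVP in eight of ten or more of these steps.

For this step the sum is 17.3 kcal/mol and the barrier at B3LYP-D3(BJ)/def2-TZVP 17.1 kcal/mol: 0.2 kcal/mol apart, within the allowance; taken as it is, the barrier at B3LYP-D3(BJ)/def2-SVP misses that at B3LYP-D3(BJ)/def2-TZVP by 0.6 kcal/mol; this step is one of the 133 steps counted.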